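`CC[C:8]([CH:3]=[CH2:5])=[CH2:9].C[C:4](C(=O)C(F)(F)F)=[CH2:7]`

Six atoms make up the ring in which the bonds change at the saddle point: C3, C5, C7, C4, C9 and C8, taken in turn around it, in the reaction `CC[C:8]([CH:3]=[CH2:5])=[CH2:9].C[C:4](C(=O)C(F)(F)F)=[CH2:7]>>CC[C:8]1=[CH:3][CH2:5][CH2:7][C@@:4](C)(C(=O)C(F)(F)F)[CH2:9]1`. The step drawn here, read from left to right, is a Diels-Alder reaction. The diene `[CH2:5]=[CH:3][C:8](=[CH2:9])CC` carries an ethyl group on C8 and brings the methylene ends C5 and C9. The dienophile `[CH2:7]=[C:4](C)C(=O)C(F)(F)F` brings the methylene end C7 and the carbon C4, which bears a methyl group and the trifluoroacetyl group. Two bonds form, C5-C7 and C9-C4, and they close a six-membered ring in the product. C3-C8 rises to a double bond, while C5-C3, C8-C9 and C7-C4 each drop to a single bond. The saddle point is exo, with the trifluoroacetyl group as the reference group, and s-cis.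

This saddle point and the minima on both sides were optimised at B3LYP-D3(BJ)/def2-SVP in the gas phase; B3LYP/6-31G(d) and ωB97X-D/def2-TZVP are single points on those structures. How high is the barrier at each of the three levels? How far apart do the numbers lie? Unless something else is named, an energy here is an electronic energy at B3LYP-D3(BJ)/def2-SVP in the gas phase and a barrier is counted from the separated molecules.

The shifts come before the barriers themselves, and the single points are taken in the order just named. Set against B3LYP-D3(BJ)/def2-SVP, B3LYP/6-31G(d)//B3LYP-D3(BJ)/def2-SVP raises the barrier, counted from the separated molecules, by 9.5 kcal/mol; both barriers are in electronic energy in the gas phase. Then comes the other single-point level: set against B3LYP-D3(BJ)/def2-SVP, ωB97X-D/def2-TZVP//B3LYP-D3(BJ)/def2-SVP raises the barrier, counted from the separated molecules, by 8.1 kcal/mol; both barriers are in electronic energy in the gas phase.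

The barriers themselves stand in the same order of levels, with the geometry's own level at the head. Level after level on the same structures (the saddle point and the minima on both sides, from B3LYP-D3(BJ)/def2-SVP), the barrier in electronic energy above the separated molecules in the gas phase reads 8.6 kcal/mol at B3LYP-D3(BJ)/def2-SVP, 18.1 kcal/mol at B3LYP/6-31G(d) and 16.7 kcal/mol at ωB97X-D/def2-TZVP.

What of the energy between the two sides of the step? The geometry's own level gives a reaction energy that comes to -44.9 kcal/mol in electronic energy between the separate, relaxed molecules of the two sides at B3LYP-D3(BJ)/def2-SVP in the gas phase. Next in the order stands a reaction energy that comes to -34.9 kcal/mol in electronic energy between the separate, relaxed molecules of the two sides at B3LYP/6-31G(d)//B3LYP-D3(BJ)/def2-SVP in the gas phase. The third entry is a reaction energy that comes to -44.6 kcal/mol in electronic energy between the separate, relaxed molecules of the two sides at ωB97X-D/def2-TZVP//B3LYP-D3(BJ)/def2-SVP in the gas phase.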